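As drawn, the reactant `C/[N:2]=[C:5](\C)[O:9][c:6]1ccccc1Br` has a methyl group on N2, another methyl group on C5, and a benzene ring joined to O9 through C6, with bromine on a ring carbon next to C6. The product is `C[N:2]([C:5](C)=[O:9])[c:6]1ccccc1Br`. The step drawn here, read from left to right, is a Chapman rearrangement.

The reactant is a neutral aryl imidate. C5 is double-bonded to N2 and single-bonded to O9, and its third substituent is its methyl group. O9 is a bridging oxygen, bonded to C5 on one side and to the ring carbon C6 on the other. N2 has two bonded neighbours, its methyl carbon and C5. C6 carries O9 and two ring neighbours, one of which bears the bromine while the other bears a hydrogen. Neither structure carries a formal charge.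

The atoms N2, C5 and O9 form a chain, with C6 attached at its oxygen end. Between the two structures, C6-O9 breaks and C6-N2 forms, and C6 is the carbon at which both of these changes take place. Within the chain, O9-C5 rises to a double bond and C5-N2 drops to a single bond. The methyl groups on N2 and C5 stay in place, as does the bromine, and the bonds among the six ring carbons are the same on both sides.

What is new in the product is a tertiary amide: N2 bears three carbon substituents, namely its methyl group, C5 and the ring carbon C6, and O9 is a carbonyl oxygen bonded to C5 alone.

B3LYP-D3(BJ)/def2-SVP for energies, geometries and harmonic frequencies alike, an ideal gas at 298.15 K and 1 atm; in this class one molecule passes through the saddle point, and barriers count from the reactant at its lowest located minimum. Added here are the changes in zero-point energy and thermal enthalpy and the entropy term, which is minus the temperature times the change in entropy. A correction of -0.8 kcal/mol leads from 38.6 kcal/mol in electronic energy to 37.8 kcal/mol in free energy. 127 reactions of the class are counted: their median correction is -1.0 kcal/mol, and four of five run from -1.7 kcal/mol to -0.5 kcal/mol; here it lies inside that range. A margin of 0.7 kcal/mol around the electronic barrier less 1.0 kcal/mol took in at least four in five of these reactions: keep it for a further reaction. Here: 37.6 kcal/mol with the median correction, 37.8 kcal/mol by the calculation: 0.2 kcal/mol apart, inside the margin.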